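Start with the bonds that have to be made and broken, named by their atom labels, in this reaction: `CC(=O)OC[C:9]1=[C:5](C(F)(F)F)[C@H:8]2CC[C@@H:3]1[C:6]2=[O:7]>>CC(=O)OC[C:9]1=[CH:3]CC[CH:8]=[C:5]1C(F)(F)F.[C-:6]#[O+:7]`. As drawn, from left to right, this step is a cheletropic loss of carbon monoxide from a cyclic ketone to a diene.

What do you have on the left? The reactant, `CC(=O)OC[C:9]1=[C:5](C(F)(F)F)[C@H:8]2CC[C@@H:3]1[C:6]2=[O:7]`, is a bridged bicyclic ketone: a six-membered carbon ring spanned by a single carbonyl carbon. That carbonyl carbon is C6, double-bonded to O7 and singly bonded to its two ring neighbours, C3 and C8. What sits at those two neighbours? Each carries one hydrogen, and they are linked by two routes: through two methylene groups, and through C9 and C5, which share the double bond of the reactant. C5 carries the trifluoromethyl group and is bonded to C8. C9 carries the acetoxymethyl group and is bonded to C3.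

And on the right? You have two molecules: `CC(=O)OCC1=CCCC=C1C(F)(F)F`, a diene with a ring of six members, and `[C-]#[O+]`, carbon monoxide.

Which bonds are gone? C8-C6 and C3-C6 break, and with them the one-carbon bridge is lost. Is any bond new between atoms that were apart in the reactant? None is drawn. What you do find is a new arrangement of the double bonds in the ring: C5-C9 drops to a single bond, while C8-C5 and C9-C3 each rise to a double bond. C6-O7 rises to a triple bond, drawn with a formal negative charge on C6 and a formal positive charge on O7.

By reaction energy is meant the difference between the separate, relaxed molecules of the two sides; both levels are run on one set of geometries, from B3LYP-D3(BJ)/def2-SVP; the comparison is of electronic energies in the gas phase. This step's reaction energy reads 12.3 kcal/mol at B3LYP-D3(BJ)/def2-SVP and 8.0 kcal/mol at ωB97M-V/def2-TZVP: the reaction energy shifts by -4.3 kcal/mol. Over 454 counted steps of this class, the median shift is -4.6 kcal/mol and eight of ten fall between -6.5 kcal/mol and -3.4 kcal/mol; this step is among those counted and lies inside that span. On a further step of the class, the reaction energy at ωB97M-V/def2-TZVP is estimated as the one at B3LYP-D3(BJ)/def2-SVP less 4.6 kcal/mol, allowing 1.9 kcal/mol (how far the span above reaches from its median); the margin is on the shift between the two levels alone, not on how accurate either level is. This step by the rule: 12.3 kcal/mol less 4.6 kcal/mol comes to 7.7 kcal/mol, where ωB97M-V/def2-TZVP gives 8.0 kcal/mol, 0.3 kcal/mol away, inside the margin.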